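Four atoms in one small ring: that was what the forecaster pictured on seeing `C[C:9](C)(C)[CH:3](ON)[OH:8]`. I follow its line before I touch a number.

What must happen can be read off the drawing. C9 is the carbon with three methyl groups. C3 carries the aminooxy group and the hydroxyl oxygen O8, and O8 carries H8. The products are `C[CH:9](C)C` and `NO[CH:3]=[O:8]`. C9-C3 breaks. H8-O8 breaks. C9-H8 forms. C3-O8 rises to a double bond. C9, C3, O8 and H8 make a ring of four atoms at the transition state.

Now the forecaster's reasoning. It reasoned that a hydrogen passed round so small a ring could not bond well to oxygen and carbon at once. The barrier should therefore be very high. The forecaster thought that C9 would take on carbanion character, and it thought that three alkyl groups would make this costly. The forecaster argued that the aminooxy group on C3 would push electron density toward the developing carbonyl, and that this should ease the loss of the carbon fragment somewhat. For the energy balance it expected a strong carbonyl bond and a carbon-hydrogen bond to be set against a carbon-carbon bond and an oxygen-hydrogen bond. The forecaster concluded that the two ends would lie close in energy, and it inferred that the saddle point should sit midway. The carbon-carbon bond was expected to be stretched clearly beyond its normal length. The oxygen-hydrogen bond was expected to be elongated too, with the hydrogen shared between oxygen and carbon.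

That is the forecast. I commit to it and turn to the optimised structures.

I start with the geometry, and with the carbon-carbon bond. The reactant minimum has a C9-C3 distance of 1.55 Å at the reactant end of the path. At the saddle point I find a C9-C3 distance of 2.04 Å at the transition state. On this bond, the forecast of 2.10 Å for C9-C3 came out 0.06 Å too long, which counts as a hit.

Next the hydroxyl bond. It begins with an H8-O8 distance of 0.98 Å at the reactant end of the path. The saddle point shows an H8-O8 distance of 1.28 Å at the transition state. The forecast of 1.30 Å for H8-O8 came out 0.02 Å too long, which counts as a hit.

The new bond to carbon has a C9-H8 distance of 1.42 Å, and the path ends with a C9-H8 distance of 1.10 Å at the product end of the path.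

How far has each bond come? One convention is needed here: charges are IAO charges and bond orders are Wiberg bond orders in the IAO basis, at B3LYP-D3(BJ)/def2-SVP. By that measure, C9-C3 has made 56% of its change in bond order at the transition state. For the hydroxyl bond, H8-O8 has made 63% of its change in bond order. For the new bond, C9-H8 has made 26% of its change in bond order. I also note that on average the three forming and breaking bonds stand at 49% of their change in bond order. Where the saddle point lies along the path: the blind forecast that the transition state would be central holds: the saddle point is central.

Then the energies. The convention comes once: energies are given in electronic energy at ωB97M-V/def2-TZVP//B3LYP-D3(BJ)/def2-SVP in the gas phase, unless something else is named, and a barrier is counted from the minimum at the reactant end of the path. The two ends of the path are linked by a -0.1 kcal/mol reaction energy in electronic energy between the minima at the two ends of the path at ωB97M-V/def2-TZVP//B3LYP-D3(BJ)/def2-SVP in the gas phase. Now the height of the climb. The level of the geometry itself yields a barrier of 78.3 kcal/mol in electronic energy above the minimum at the reactant end of the path at B3LYP-D3(BJ)/def2-SVP in the gas phase. A second functional returns a barrier of 81.0 kcal/mol in electronic energy above the minimum at the reactant end of the path at M06-2X/def2-TZVP//B3LYP-D3(BJ)/def2-SVP in the gas phase. The value I keep is a barrier of 81.0 kcal/mol in electronic energy above the minimum at the reactant end of the path at ωB97M-V/def2-TZVP//B3LYP-D3(BJ)/def2-SVP in the gas phase. Against that value, the blind forecast of 72.0 kcal/mol for the barrier in electronic energy above the minimum at the reactant end of the path at ωB97M-V/def2-TZVP//B3LYP-D3(BJ)/def2-SVP in the gas phase came out 9.0 kcal/mol too low.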